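`C/[N:8]=[C:5](\C)[O:9][c:3]1ccccc1-c1ccoc1`

Start with what sits around the reacting atoms. N8 carries a methyl group and a double bond to C5. C5 carries a second methyl group and a single bond to O9. O9 is bonded to C3 of a benzene ring, and the ring carbon next to C3 bears a furyl group. Here is the step as drawn: `C/[N:8]=[C:5](\C)[O:9][c:3]1ccccc1-c1ccoc1>>C[N:8]([C:5](C)=[O:9])[c:3]1ccccc1-c1ccoc1`. As drawn, from left to right, this step is a Chapman rearrangement.

What changes? C3-N8 forms and C3-O9 breaks. O9-C5 rises to a double bond, and C5-N8 drops to a single bond. So the aryl ring moves from oxygen to nitrogen.

How high should the barrier be? The forecaster pictured a tight ring of N8, C5, O9 and C3 with C3 briefly tetrahedral. It reasoned that this ring and the disturbed aryl ring should both add to the barrier. The forecaster reasoned that the attacked ring lacked a withdrawing group to take up the incoming negative charge. It also judged that the furyl group would offer little stabilisation.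

And the energy of the whole step? The forecaster reasoned that the amide carbonyl and its nitrogen lone pair should outweigh the imine and aryl ether of the reactant. It expected the step to run downhill.

Let us fix the ground rules: barriers are counted from the reactant at its lowest located minimum; unless something else is named they are given in electronic energy, in the gas phase, at ωB97M-V/def2-TZVP//B3LYP-D3(BJ)/def2-SVP. So how high is the climb? The calculation arrives at a barrier in electronic energy above the reactant at its lowest located minimum at ωB97M-V/def2-TZVP//B3LYP-D3(BJ)/def2-SVP in the gas phase that comes to 40.5 kcal/mol. The blind forecast of 40.0 kcal/mol for the barrier in electronic energy above the reactant at its lowest located minimum at ωB97M-V/def2-TZVP//B3LYP-D3(BJ)/def2-SVP in the gas phase came out 0.5 kcal/mol too low, which counts as a hit.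

What happens on the same geometries with other levels? The barrier in electronic energy above the reactant at its lowest located minimum in the gas phase, always with the saddle point and the minima on both sides as optimised at B3LYP-D3(BJ)/def2-SVP, comes to 40.0 kcal/mol at B3LYP-D3(BJ)/def2-SVP, 40.1 kcal/mol at B3LYP-D3(BJ)/def2-TZVP, 42.7 kcal/mol at M06-2X/6-311+G(d,p), 38.3 kcal/mol at PBE0-D3(BJ)/def2-TZVP and 40.5 kcal/mol at ωB97M-V/def2-TZVP. Now compare each with the level of the geometry. Set against B3LYP-D3(BJ)/def2-SVP, B3LYP-D3(BJ)/def2-TZVP//B3LYP-D3(BJ)/def2-SVP moves the barrier, counted from the reactant at its lowest located minimum, by 0.2 kcal/mol, which counts as about the same, both in electronic energy in the gas phase. Next, set against B3LYP-D3(BJ)/def2-SVP, M06-2X/6-311+G(d,p)//B3LYP-D3(BJ)/def2-SVP raises the barrier, counted from the reactant at its lowest located minimum, by 2.7 kcal/mol, both in electronic energy in the gas phase. Last of the three, set against B3LYP-D3(BJ)/def2-SVP, PBE0-D3(BJ)/def2-TZVP//B3LYP-D3(BJ)/def2-SVP lowers the barrier, counted from the reactant at its lowest located minimum, by 1.7 kcal/mol, both in electronic energy in the gas phase.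

And if you surround the molecule with a solvent? Going from the gas phase to a conductor-like polarizable continuum model of acetonitrile at B3LYP-D3(BJ)/def2-SVP, in electronic energy, lowers the barrier, counted from the reactant at its lowest located minimum, by 1.3 kcal/mol. With the second model of that solvent, going from the gas phase to the SMD (solvation model based on density) continuum model of acetonitrile at B3LYP-D3(BJ)/def2-SVP, in electronic energy, lowers the barrier, counted from the reactant at its lowest located minimum, by 1.8 kcal/mol. Turn to the other solvent, and going from the gas phase to a conductor-like polarizable continuum model of toluene at B3LYP-D3(BJ)/def2-SVP, in electronic energy, moves the barrier, counted from the reactant at its lowest located minimum, by 0.7 kcal/mol, which counts as about the same. Its second model completes the set: going from the gas phase to the SMD (solvation model based on density) continuum model of toluene at B3LYP-D3(BJ)/def2-SVP, in electronic energy, lowers the barrier, counted from the reactant at its lowest located minimum, by 1.4 kcal/mol.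

Where does the step lead? The path delivers a -17.9 kcal/mol reaction energy in electronic energy between the minima at the two ends of the path at B3LYP-D3(BJ)/def2-SVP in the gas phase. It also delivers a -17.4 kcal/mol reaction energy in electronic energy between the minima at the two ends of the path at ωB97M-V/def2-TZVP//B3LYP-D3(BJ)/def2-SVP in the gas phase. The separated molecules show a -20.0 kcal/mol reaction energy in electronic energy between the separate, relaxed molecules of the two sides at ωB97M-V/def2-TZVP//B3LYP-D3(BJ)/def2-SVP in the gas phase. The blind forecast of -17.0 kcal/mol for the reaction energy in electronic energy between the separate, relaxed molecules of the two sides at ωB97M-V/def2-TZVP//B3LYP-D3(BJ)/def2-SVP in the gas phase came out 3.0 kcal/mol too high.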